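`C[C:9]([CH:2]=[CH2:7])=[CH2:5].O=[N+]([O-])[CH:6]=[CH2:3]`

Both reactions join a four-carbon diene unit to the same partner, `[CH2:3]=[CH:6][N+](=O)[O-]`, and both give a cyclohexene that carries a nitro group. In each case the labelled atoms are the same six. C7-C3 forms and C5-C6 forms. C2-C9 rises to a double bond. C7-C2, C9-C5 and C3-C6 each drop to a single bond. At the saddle point the reacting atoms form a ring of six atoms, and the arrangement is exo in both members. The nitro group stands on C6 throughout.

The one change is the group on C9. The methyl member uses `[CH2:7]=[CH:2][C:9](=[CH2:5])C` and gives `C[C:9]1=[CH:2][CH2:7][CH2:3][C@@H:6]([N+](=O)[O-])[CH2:5]1`; the trifluoromethyl member uses `[CH2:7]=[CH:2][C:9](=[CH2:5])C(F)(F)F` and gives `O=[N+]([O-])[C@@H:6]1[CH2:3][CH2:7][CH:2]=[C:9](C(F)(F)F)[CH2:5]1`. C9 itself takes part in neither new bond. It is an inner carbon of the diene, directly joined to C5, which is one end of a new bond, and to C2. The other diene terminus, C7, lies two atoms away from C9. What does the exchange of three hydrogens for three fluorines at this position do to the height of the barrier? Which of the two new bonds responds to it, the near one at C5 or the remote one at C7, and in which direction? Where does the step end in each case?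

For the energies, what follows is electronic energy at ωB97M-V/def2-TZVP on geometries from B3LYP-D3(BJ)/def2-SVP in the gas phase wherever nothing else is named, with each barrier counted from the separated molecules. In the calculation, from the methyl member to the trifluoromethyl member the barrier in electronic energy above the separated molecules at ωB97M-V/def2-TZVP//B3LYP-D3(BJ)/def2-SVP in the gas phase goes down by 2.1 kcal/mol, from 16.5 kcal/mol to 14.4 kcal/mol.

The transition states come next. The varied group is attached next to C5. The bond to ask about at this point is C5-C6, and the optimised structures answer that C5-C6 at the transition state of the trifluoromethyl member, 2.39 Å, is shorter than that bond at the transition state of the methyl member, 2.44 Å. The bond at the far terminus is C7-C3, and here C7-C3 at the transition state of the methyl member, 2.11 Å, is shorter than that bond at the transition state of the trifluoromethyl member, 2.16 Å. Within each member the two new bonds can be set against each other. In the one, C7-C3 at the transition state of the methyl member, 2.11 Å, is shorter than C5-C6, 2.44 Å. In the other, C7-C3 at the transition state of the trifluoromethyl member, 2.16 Å, is shorter than C5-C6, 2.39 Å.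

Lengths are one measure of the saddle point, bond orders another; bond orders are Wiberg bond orders in the IAO basis, at B3LYP-D3(BJ)/def2-SVP. By this measure the two members are about the same in the share of its change in bond order that C7-C3 has made and the share of its change in bond order that C5-C6 has made, all at the transition state. As for the place of the saddle point along the path, the transition state is early in both members.

How do the products compare with their separated starting molecules? For the end of the step, the reaction energy in electronic energy between the separate, relaxed molecules of the two sides at ωB97M-V/def2-TZVP//B3LYP-D3(BJ)/def2-SVP in the gas phase for the trifluoromethyl member, -53.4 kcal/mol, is lower than that for the methyl member, -51.4 kcal/mol.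

The barriers can also be taken at the level of the geometries themselves, where the barrier in electronic energy above the separated molecules at B3LYP-D3(BJ)/def2-SVP in the gas phase for the trifluoromethyl member, 7.5 kcal/mol, is lower than that for the methyl member, 9.2 kcal/mol.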